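I begin with what stays the same. Both reactions use the same diene, `C[C:3]1=[CH:1]C[CH:8]=[CH:9]1`. Both use an aldehyde as its partner, and the carbon-oxygen double bond of that aldehyde is what reacts. I write out the propyl case: `C[C:3]1=[CH:1]C[CH:8]=[CH:9]1.CCC[CH:5]=[O:2]>>CCC[C@H:5]1[C@@H:8]2C[C@@H:1]([C:3](C)=[CH:9]2)[O:2]1`. Two new bonds appear: C8-C5 forms and C1-O2 forms. C5-O2 drops to a single bond. C3-C1 and C8-C9 drop to single bonds, and C9-C3 rises to a double bond. The difluoromethyl case has the same labels.

Now the one change. The group on C5 is propyl in one member. In the other it is difluoromethyl, with the partner `[O:2]=[CH:5]C(F)F`. C5 takes on a new bond. The varied group sits directly on it.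

That gives me my questions. How high is each barrier? What happens at C5, the atom that carries the group? What happens at C1-O2, the other new bond?

Barrier comes next, and energies need a footing: energies are given in electronic energy at ωB97M-V/def2-TZVP//B3LYP-D3(BJ)/def2-SVP in the gas phase and a barrier is counted from the separated molecules, unless something else is named. For this pair, going from the difluoromethyl member to the propyl member raises the barrier in electronic energy above the separated molecules at ωB97M-V/def2-TZVP//B3LYP-D3(BJ)/def2-SVP in the gas phase by 9.1 kcal/mol, from 13.0 kcal/mol to 22.1 kcal/mol.

On to the transition states. Both are endo, with the reacting atoms in a ring of six atoms. I also want to judge how far the bonds have come: the bond orders are of Wiberg's kind, in the IAO basis, at B3LYP-D3(BJ)/def2-SVP.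

I start at C5, with the bond that ends there. The difluoromethyl structure has C8-C5 at 1.96 Å and C1-O2 at 2.15 Å at the transition state of the difluoromethyl member. The propyl structure has C8-C5 at 1.97 Å and C1-O2 at 2.08 Å at the transition state of the propyl member. Across the whole step, the two members are about the same in the C8-C5 distance, the mean share of their change in bond order that the two forming bonds have made and the synchronicity, all at the transition state.

Which bond has come further in the difluoromethyl member? Here at the transition state of the difluoromethyl member, C1-O2 is less advanced than C8-C5.

What about C1-O2 in each member? In the calculation, C1-O2 at the transition state of the propyl member, 2.08 Å, is shorter than that bond at the transition state of the difluoromethyl member, 2.15 Å.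

Where does the saddle point stand along the path? Here the transition state is central in both members.

Then where the step ends. The propyl member gives `CCC[C@@H]1O[C@H]2C[C@@H]1C=C2C`, and the difluoromethyl member gives `CC1=C[C@@H]2C[C@H]1O[C@@H]2C(F)F`. Comparing the two, the reaction energy in electronic energy between the separate, relaxed molecules of the two sides at ωB97M-V/def2-TZVP//B3LYP-D3(BJ)/def2-SVP in the gas phase for the propyl member, -11.6 kcal/mol, is higher than that for the difluoromethyl member, -19.8 kcal/mol.

Does the C1-O2 distance at the transition state go along with the barrier here?

In this pair the lower barrier in electronic energy above the separated molecules at ωB97M-V/def2-TZVP//B3LYP-D3(BJ)/def2-SVP in the gas phase goes with the longer C1-O2 distance at the transition state.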